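All four paths start from the same two molecules, the diene `CC[C:5]([CH:7]=[CH2:9])=[CH2:2]` and the dienophile `O=C[C:8](F)=[CH2:3]`. In the diene, C2 and C9 are the two terminal methylene carbons, and C5, which carries the ethyl group, is bonded to C2 and to C7. In the dienophile, C8 carries fluorine and the formyl group, and C3 is its methylene partner. Each path joins the two ends of the diene to the two carbons of the dienophile: two new carbon-carbon bonds form and a six-membered ring closes. In each, C7-C5 rises to a double bond, while C9-C7, C5-C2 and C3-C8 drop to single bonds.

The fork lies in which ends meet. One pairing forms C9-C3 and C2-C8, as in `CC[C:5]([CH:7]=[CH2:9])=[CH2:2].O=C[C:8](F)=[CH2:3]>>CC[C:5]1=[CH:7][CH2:9][CH2:3][C@@:8](F)(C=O)[CH2:2]1`, and goes by the name meta. The other forms C9-C8 and C2-C3, as in `CC[C:5]([CH:7]=[CH2:9])=[CH2:2].O=C[C:8](F)=[CH2:3]>>CC[C:5]1=[CH:7][CH2:9][C@:8](F)(C=O)[CH2:3][CH2:2]1`, and goes by the name para. Each pairing comes in two shapes, endo and exo, named by where the formyl group points at the transition state: towards the two inner carbons of the diene for endo, away from them for exo. The endo and exo meta products, `CC[C:5]1=[CH:7][CH2:9][CH2:3][C@@:8](F)(C=O)[CH2:2]1` and `CC[C:5]1=[CH:7][CH2:9][CH2:3][C@:8](F)(C=O)[CH2:2]1`, are drawn with opposite configuration at C8, and so are the endo and exo para products, `CCC1=CC[C@](F)(C=O)CC1` and `CCC1=CC[C@@](F)(C=O)CC1`. Within each pairing these are mirror images, and the hand drawn is arbitrary: each path gives both enantiomers. How far has each new bond come at each transition state? How high is each barrier, and does any pairing or shape stand apart?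

The bond orders are of Wiberg's kind, in the IAO basis, at B3LYP-D3(BJ)/def2-SVP. Begin with the endo form of the pairing of C9 with C3. The optimised saddle point shows lengths of 2.03 Å for C9-C3 and 2.55 Å for C2-C8 at the transition state of the endo meta path. There, C9-C3 has covered 48% of the way to its product bond order, and C2-C8 has covered 20% of the way to its product bond order. Now the energies: what follows is electronic energy at ωB97M-V/def2-TZVP on geometries from B3LYP-D3(BJ)/def2-SVP in the gas phase, with each barrier counted from the separated molecules, wherever nothing else is named. The calculation gives a barrier on the endo meta path of 16.5 kcal/mol in electronic energy above the separated molecules at ωB97M-V/def2-TZVP//B3LYP-D3(BJ)/def2-SVP in the gas phase.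

Next comes the endo form of the pairing of C9 with C8. Its saddle point has lengths of 2.58 Å for C9-C8 and 2.06 Å for C2-C3 at the transition state of the endo para path. Here, C9-C8 has covered 18% of the way to its product bond order, and C2-C3 has covered 46% of the way to its product bond order. This path has a barrier on the endo para path of 16.1 kcal/mol in electronic energy above the separated molecules at ωB97M-V/def2-TZVP//B3LYP-D3(BJ)/def2-SVP in the gas phase.

The exo form of the meta pairing closes the same ring through the same two bonds. Its saddle point shows lengths of 2.07 Å for C9-C3 and 2.52 Å for C2-C8 at the transition state of the exo meta path. At this point, C9-C3 has covered 46% of the way to its product bond order, and C2-C8 has covered 22% of the way to its product bond order. This path comes to a barrier on the exo meta path of 17.3 kcal/mol in electronic energy above the separated molecules at ωB97M-V/def2-TZVP//B3LYP-D3(BJ)/def2-SVP in the gas phase.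

The exo form of the para pairing remains. Its saddle point has lengths of 2.59 Å for C9-C8 and 2.05 Å for C2-C3 at the transition state of the exo para path. In this structure, C9-C8 has covered 19% of the way to its product bond order, and C2-C3 has covered 46% of the way to its product bond order. This path shows a barrier on the exo para path of 17.2 kcal/mol in electronic energy above the separated molecules at ωB97M-V/def2-TZVP//B3LYP-D3(BJ)/def2-SVP in the gas phase.

Set side by side, the barrier in electronic energy above the separated molecules at ωB97M-V/def2-TZVP//B3LYP-D3(BJ)/def2-SVP in the gas phase of the endo para path and that of the endo meta path lie 0.4 kcal/mol apart, which counts as about the same. The endo para path and the endo meta path lie too close to name a winner. The four paths show a range of 1.2 kcal/mol between the lowest and the highest value of the barrier in electronic energy above the separated molecules at ωB97M-V/def2-TZVP//B3LYP-D3(BJ)/def2-SVP in the gas phase in the series. Within the para pairing, from the endo para path to the exo para path the barrier in electronic energy above the separated molecules at ωB97M-V/def2-TZVP//B3LYP-D3(BJ)/def2-SVP in the gas phase goes up by 1.1 kcal/mol, from 16.1 kcal/mol to 17.2 kcal/mol. And the two exo paths? The barrier in electronic energy above the separated molecules at ωB97M-V/def2-TZVP//B3LYP-D3(BJ)/def2-SVP in the gas phase on the exo meta path, 17.3 kcal/mol, and that on the exo para path, 17.2 kcal/mol, are about the same. Now the products. In rising order of the reaction energy in electronic energy between the separate, relaxed molecules of the two sides at ωB97M-V/def2-TZVP//B3LYP-D3(BJ)/def2-SVP in the gas phase: the endo meta path, -50.3 kcal/mol, and the endo para path, -50.3 kcal/mol, and the exo meta path, -50.3 kcal/mol, and the exo para path, -50.3 kcal/mol, about the same.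

What sets the transition states apart? Which of the two new bonds is the shorter at each? C9-C3 at the transition state of the endo meta path, 2.03 Å, is shorter than C2-C8, 2.55 Å, and C9-C8 at the transition state of the endo para path, 2.58 Å, is longer than C2-C3, 2.06 Å. C9-C3 at the transition state of the exo meta path, 2.07 Å, is shorter than C2-C8, 2.52 Å, and C2-C3 at the transition state of the exo para path, 2.05 Å, is shorter than C9-C8, 2.59 Å. Which bond has come further on each path? C9-C3 is further along than C2-C8 at the transition state of the endo meta path, and C2-C3 is further along than C9-C8 at the transition state of the endo para path. Likewise, at the transition state of the exo meta path, C2-C8 is less advanced than C9-C3, and C2-C3 is further along than C9-C8 at the transition state of the exo para path. As for the place of the saddle points along the way from reactants to product, the transition state is early in all four paths.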